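Which groups sit at the reacting atoms of `O=[c:7]1[o:8][c:6](-c2ccc(Cc3ccccc3)s2)[n:5][s:4]1`? C6 carries a thiophene ring, attached through a ring carbon next to the thiophene sulfur. The other carbon next to that sulfur bears a benzyl group, a methylene link to a phenyl ring, and this group stands apart from the atoms that react. C7 carries a carbonyl oxygen outside the ring. S4, N5 and O8 carry no substituent.

What is the step as drawn? It is `O=[c:7]1[o:8][c:6](-c2ccc(Cc3ccccc3)s2)[n:5][s:4]1>>O=[C:7]=[O:8].c1ccc(Cc2ccc([C:6]#[N+:5][S-:4])s2)cc1`. As drawn, from left to right, this step is a loss of carbon dioxide from a 1,3,4-oxathiazol-2-one to a nitrile sulfide.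

How are the labelled atoms linked in the reactant? The ring has five atoms, in the order S4, N5, C6, O8, C7, and S4 is bonded to C7 to complete it. C6 therefore stands between N5 and O8. C7 stands between O8 and S4, a carbonyl carbon with one ring oxygen and one ring sulfur as neighbours.

Which bonds are lost? Two ring bonds break: C6-O8 and S4-C7. The ring is cut at these two places into two fragments: C7 with O8 and the carbonyl oxygen, and C6 with N5 and S4. No bond forms between atoms that were apart in the reactant.

What is new in the products? C7-O8 is drawn as a double bond, and C7 has a double bond to each of its two oxygens in carbon dioxide. C6-N5 is drawn as a triple bond, with C6 still bearing the thiophene ring. N5 has a positive formal charge, and S4, now terminal and bonded to N5 alone, has a negative one.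

Geometries from B3LYP-D3(BJ)/def2-SVP; on them electronic energies in the gas phase, barriers from the reactant at its lowest located minimum. This step's barrier is 33.8 kcal/mol at B3LYP/def2-SVP and 33.5 kcal/mol at B3LYP-D3(BJ)/def2-SVP: it moves by -0.3 kcal/mol. In its class, 97 steps computed alike, the same change comes to -0.2 kcal/mol in the median and to between -0.4 kcal/mol and -0.1 kcal/mol in eight of ten: this step lies inside that span. A small median move, -0.2 kcal/mol: on a next step of this class computed alike allow for 0.2 kcal/mol around the barrier at B3LYP/def2-SVP with the median added: so near the sum came to the barrier at B3LYP-D3(BJ)/def2-SVP in eight of ten or more of these steps. For this step the sum is 33.6 kcal/mol and the barrier at B3LYP-D3(BJ)/def2-SVP 33.5 kcal/mol: 0.1 kcal/mol apart, within the allowance. This step's barrier is better taken from ωB97M-V/def2-TZVP, which on the same geometries gives 41.4 kcal/mol.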